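`C[N-:9][N+:2]#[C:5]C(F)(F)F.CC[CH:6]=[C:7](C)C`

Two bonds have to be made in this step, C5-C7 and N9-C6, and each joins atoms that belong to separate molecules at the start. Two further changes can be read from the drawing. C7-C6 drops to a single bond. C5-N2 is drawn triple on the left and double on the right. The reaction as drawn is `C[N-:9][N+:2]#[C:5]C(F)(F)F.CC[CH:6]=[C:7](C)C>>CC[C@H:6]1[N:9](C)[N:2]=[C:5](C(F)(F)F)[C:7]1(C)C`.

As drawn, from left to right, this step is a 1,3-dipolar cycloaddition of a nitrile imine to an alkene.

The structures deserve a careful reading. In the nitrile imine, a chain of three atoms runs from N9 through N2 to C5. N9 carries a methyl group and the formal negative charge, N2 carries the formal positive charge, and C5 carries the trifluoromethyl group. In the alkene, C6 carries an ethyl group and a hydrogen, while C7 carries two methyl groups. The labels pair the ends of the two molecules in one particular way: C5 is joined to C7, and N9 is joined to C6. The end with the trifluoromethyl group thus meets the carbon with the two methyl groups, and the nitrogen with its methyl group meets the carbon with the ethyl group. The product contains a ring of five atoms and carries no formal charges. Within it, N2 is joined to N9 and doubly to C5, and C6 is drawn with a defined configuration.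

The drawing says nothing about energies, about the position of the transition state, or about how far the new bonds have come there. These are matters for the calculation. What follows is electronic energy at B3LYP-D3(BJ)/def2-SVP in the gas phase, with each barrier counted from the complex of the two partners, wherever nothing else is named. The bond orders are of Wiberg's kind, in the IAO basis. Along the path the bonds change in one stage.

Look at C5-C7 and N9-C6. Once 3% of the stretch of the path in which the bonds change lies behind, the electronic energy at B3LYP-D3(BJ)/def2-SVP in the gas phase has come to 7.5 kcal/mol above the complex of the two partners; C5-C7 measures 2.64 Å (bond order 0.06), N9-C6 measures 2.74 Å (0.05).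

Where does the transition state lie? The transition state lies at 28% of the stretch of the path in which the bonds change.

How high does it stand? The climb comes out as a barrier of 10.2 kcal/mol above the complex of the two partners, in electronic energy at B3LYP-D3(BJ)/def2-SVP in the gas phase. Beside it stands a barrier of 13.0 kcal/mol above the complex of the two partners, in electronic energy at ωB97M-V/def2-TZVP//B3LYP-D3(BJ)/def2-SVP in the gas phase.

How far have the two forming bonds come at that saddle point? Early or late is judged here by the bond orders: on average the two forming bonds have come 22% of their way at the transition state (early under 40%, late over 60%), which makes it early; the place on the way, in per cent of the stretch, is a second measure.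

C5-C7 and N9-C6 are again the bonds to read. Once 48% of the stretch of the path in which the bonds change lies behind, the electronic energy at B3LYP-D3(BJ)/def2-SVP in the gas phase has come to 5.2 kcal/mol above the complex of the two partners; C5-C7 measures 2.06 Å (bond order 0.53), N9-C6 measures 2.30 Å (0.41).

From the point at 48% of that stretch the energy has 64.3 kcal/mol yet to fall to the minimum at the product end of the path. The calculation finds a -59.1 kcal/mol reaction energy between the minima at the two ends of the path, in electronic energy at B3LYP-D3(BJ)/def2-SVP in the gas phase.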